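`CS(=O)(=O)[N:2]=[N+:9]=[N-:6].[CH2:7]=[CH2:5]`

We have two bonds to make on this board, N2-C7 and N6-C5, in `CS(=O)(=O)[N:2]=[N+:9]=[N-:6].[CH2:7]=[CH2:5]>>CS(=O)(=O)[N:2]1[N:9]=[N:6][CH2:5][CH2:7]1`. As drawn, from left to right, this step is a 1,3-dipolar cycloaddition of an azide to an alkene. Let us read the drawing slowly. The sulfonyl group stands on N2, N6 is the terminal nitrogen of the azide, and C5 and C7 are the two carbons of the alkene. N2-N9 drops to a single bond, and C7-C5 drops to a single bond. The product carries a five-membered ring of N2, N9, N6, C5 and C7.

The saddle point, where the reacting atoms form a ring of five atoms, and the minima on both sides are optimised at B3LYP-D3(BJ)/def2-SVP in the gas phase. Every other level we discuss today is a single point on those geometries. So we have three questions for the board. How high is the barrier at the level of the geometries? What reaction energy goes with it? And how far do both numbers differ when the functional or the basis set is exchanged on those very structures?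

Unless something else is named, an energy here is an electronic energy at B3LYP-D3(BJ)/def2-SVP in the gas phase and a barrier is counted from the separated molecules. Our starting number is a barrier of 12.5 kcal/mol above the separated molecules, in electronic energy at B3LYP-D3(BJ)/def2-SVP in the gas phase. For the step from end to end, we write down a reaction energy of -28.7 kcal/mol between the separate, relaxed molecules of the two sides, in electronic energy at B3LYP-D3(BJ)/def2-SVP in the gas phase.

Now we take the other levels one functional after another, and within a functional one basis set after another. On our structures, the calculation delivers a barrier of 18.0 kcal/mol above the separated molecules, in electronic energy at B3LYP/def2-SVP//B3LYP-D3(BJ)/def2-SVP in the gas phase. Across the step, we note a reaction energy of -23.3 kcal/mol between the separate, relaxed molecules of the two sides, in electronic energy at B3LYP/def2-SVP//B3LYP-D3(BJ)/def2-SVP in the gas phase. As for the shift, with B3LYP-D3(BJ)/def2-SVP as the reference, B3LYP/def2-SVP//B3LYP-D3(BJ)/def2-SVP gives a barrier, counted from the separated molecules, that is 5.5 kcal/mol higher, in electronic energy in the gas phase.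

What do we find when the basis set is exchanged? Here the board gets a barrier of 10.6 kcal/mol above the separated molecules, in electronic energy at B3LYP-D3(BJ)/6-31G(d)//B3LYP-D3(BJ)/def2-SVP in the gas phase. The two ends of the step are separated by a reaction energy of -31.3 kcal/mol between the separate, relaxed molecules of the two sides, in electronic energy at B3LYP-D3(BJ)/6-31G(d)//B3LYP-D3(BJ)/def2-SVP in the gas phase. For this level, with B3LYP-D3(BJ)/def2-SVP as the reference, B3LYP-D3(BJ)/6-31G(d)//B3LYP-D3(BJ)/def2-SVP gives a barrier, counted from the separated molecules, that is 1.9 kcal/mol lower, in electronic energy in the gas phase.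

Then we turn to another functional. On the same geometries we now have a barrier of 16.7 kcal/mol above the separated molecules, in electronic energy at ωB97X-D/def2-SVP//B3LYP-D3(BJ)/def2-SVP in the gas phase. Beside it we write a reaction energy of -35.2 kcal/mol between the separate, relaxed molecules of the two sides, in electronic energy at ωB97X-D/def2-SVP//B3LYP-D3(BJ)/def2-SVP in the gas phase. The shift reads plainly: with B3LYP-D3(BJ)/def2-SVP as the reference, ωB97X-D/def2-SVP//B3LYP-D3(BJ)/def2-SVP gives a barrier, counted from the separated molecules, that is 4.2 kcal/mol higher, in electronic energy in the gas phase.

One more basis set remains for our board. The calculation arrives at a barrier of 17.2 kcal/mol above the separated molecules, in electronic energy at ωB97X-D/6-311+G(d,p)//B3LYP-D3(BJ)/def2-SVP in the gas phase. For the whole step, we add a reaction energy of -32.8 kcal/mol between the separate, relaxed molecules of the two sides, in electronic energy at ωB97X-D/6-311+G(d,p)//B3LYP-D3(BJ)/def2-SVP in the gas phase. Finally, with B3LYP-D3(BJ)/def2-SVP as the reference, ωB97X-D/6-311+G(d,p)//B3LYP-D3(BJ)/def2-SVP gives a barrier, counted from the separated molecules, that is 4.7 kcal/mol higher, in electronic energy in the gas phase.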